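Which bonds have to be made and broken in `C/[N:2]=[C:5](\C)[O:6][C:1](=O)c1ccc(C#N)cc1>>C[N:2]([C:5](C)=[O:6])[C:1](=O)c1ccc(C#N)cc1`?

The bond N2-C1 has to be made, and the bond O6-C1 has to be broken. As drawn, from left to right, this step is a Mumm rearrangement.

Let us read the left side atom by atom. In the reactant, the reacting atoms form the open chain N2, C5, O6, C1. N2 carries a methyl group and is double-bonded to C5. C5 carries a second methyl group and is single-bonded to O6. O6 is single-bonded to C1, the carbon of an acyl group. C1 has a double bond to an oxygen that bears no label and a single bond to a benzene ring. That ring carries a cyano group para to C1. N2 and C1 are the two ends of the chain, with C5 and O6 between them.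

Now the right side. The product is an imide. N2 stands at its centre with three single bonds: to its methyl group, to C5 and to C1. C5 carries its methyl group and has a double bond to O6, and this acetyl group is one of the two acyl groups on N2. The other is the cyanobenzoyl group, attached through C1.

Between the two sides, C1 passes from O6 to N2, and the new bond joins the two ends of the chain. C5-O6 rises to a double bond, and C5-N2 drops to a single bond. In the product, C5 is the sole partner of O6. N2 bears no hydrogen on either side, and neither molecule carries a formal charge.

A reaction energy is the difference between the reactant and the product, each at its lowest located minimum; the geometries come from B3LYP-D3(BJ)/def2-SVP and stay the same at both levels; the energies are electronic, in the gas phase. At B3LYP/def2-SVP this step's reaction energy is -13.0 kcal/mol; at B3LYP-D3(BJ)/def2-SVP it is -15.6 kcal/mol: a shift of -2.6 kcal/mol. In this class, with 147 steps counted, the median shift is -2.5 kcal/mol and eight of ten fall between -3.3 kcal/mol and -1.1 kcal/mol; this step, one of those counted, lies inside that span. On a further step of the class, take 2.5 kcal/mol off its reaction energy at B3LYP/def2-SVP to estimate the one at B3LYP-D3(BJ)/def2-SVP, with a margin of 1.4 kcal/mol, as far as that span reaches from the median; it is the shift's spread that the margin measures: how near either level comes to the true value is another matter. This step by the rule: -13.0 kcal/mol less 2.5 kcal/mol comes to -15.5 kcal/mol; at B3LYP-D3(BJ)/def2-SVP the calculation gives -15.6 kcal/mol; 0.1 kcal/mol apart, inside the margin.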